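`C1CC1[N+:9](=[CH2:1])[O-:3].CCS(=O)(=O)[C:5]#[N:7]`

Look at a ring of five reacting atoms, C1, N9, O3, C5 and N7, closed up at the saddle point of this step: every bond that changes lies in it. Where do these atoms come from? Here is the step as drawn: `C1CC1[N+:9](=[CH2:1])[O-:3].CCS(=O)(=O)[C:5]#[N:7]>>CCS(=O)(=O)[C:5]1=[N:7][CH2:1][N:9](C2CC2)[O:3]1`. As drawn, from left to right, this step is a 1,3-dipolar cycloaddition of a nitrone to a nitrile.

Take the left-hand partner, `[CH2:1]=[N+:9]([O-:3])C1CC1`. C1 is a methylene end with two hydrogens, double-bonded to N9. N9 carries a formal plus charge, and O3, bonded to it, a formal minus charge. What else sits on N9? A cyclopropyl group. Its ring has three carbons, and one of them is bonded to the nitrogen. O3 has no neighbour but N9.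

Now the right-hand partner, `CCS(=O)(=O)[C:5]#[N:7]`. C5 and N7 are joined by a triple bond: this is the cyano group, and N7 is its bare end. What sits on C5? An ethylsulfonyl group, bonded through its sulfur, which also bears two oxygens and an ethyl group.

Let the two partners meet, and ask which atoms pair up. C1 meets N7, and C1-N7 forms. O3 meets C5, and O3-C5 forms. Those are the two new bonds. What happens to the old ones? C1-N9 drops to a single bond. N7-C5 goes from a triple bond to a double bond. N9-O3 is drawn as a single bond on both sides. Does anything break? As drawn, no bond does.

What do you have at the end? The product is `CCS(=O)(=O)[C:5]1=[N:7][CH2:1][N:9](C2CC2)[O:3]1`, with a ring of five atoms and no formal charges. Walk round it. C1 is now a ring methylene between N7 and N9. N9 keeps its cyclopropyl group and stays bonded to O3. C5 keeps its ethylsulfonyl group, and it is bonded to O3 and double-bonded to N7.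

How far have the two new bonds come at the saddle point, and where does this step stand among its like?

At B3LYP-D3(BJ)/def2-SVP in the gas phase: electronic energies, counted from the complex of the two partners; a bond's progress is the share made of its change in Wiberg bond order between the path's two ends. 14.3 kcal/mol is the barrier, -16.0 kcal/mol the reaction energy. The saddle point in numbers: C1-N7 2.05 Å (bond order 0.40) and O3-C5 1.81 Å (bond order 0.48). The 57 steps of its class, computed alike, have a median of 40% for how far the two forming bonds have come at the saddle point, and eight of ten lie between 36% and 42%; here it is 41% on the mean: this step lies at the upper edge of that span, within a point of its end. Up to a reaction energy of -16.6 kcal/mol, their median, these steps make up the more downhill half, with saddle points at a median of 39%; the other half at 41%: in this class the bonds have come less far at the saddle points of the more downhill steps; this step is of the less downhill half. Three classes computed alike, in the order of their median reaction energies, each with that median and with the median of how far the bonds have come at its saddle points: a [2+2] cycloaddition of a ketene with an alkyne to a cyclobutenone, 39 steps: -40.0 kcal/mol, 42%; this step's class, 57 steps: -16.6 kcal/mol, 40%; an electrocyclic ring opening of a cyclobutene, 210 steps: -9.5 kcal/mol, 45%. Within 4 points of the median of this step's class: there lie eight of ten or more of its steps, and so much a next step of the class has to allow for; less far the more downhill that next step is.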